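`CC(=O)[CH:9]=[N+:1]=[N-:3].COC(OC)[C:5]#[CH:4]`

Two groups sit beside the reacting atoms in this pair: a varied group on C9 of the diazo compound and a dimethoxymethyl group on C5 of the alkyne. The acetyl member is drawn as `CC(=O)[CH:9]=[N+:1]=[N-:3].COC(OC)[C:5]#[CH:4]>>COC(OC)[C:5]1=[CH:4][C@H:9](C(C)=O)[N:1]=[N:3]1`. Its diazo partner is `CC(=O)[CH:9]=[N+:1]=[N-:3]`, and the alkyne is `COC(OC)[C:5]#[CH:4]`. The ethyl member starts from `CC[CH:9]=[N+:1]=[N-:3]` and the same alkyne. The one change therefore stands directly on C9, an atom that gains a bond: acetyl in one member, ethyl in the other. Two bonds form, C9-C4 and N3-C5, and a ring closes through C9, N1, N3, C5 and C4. The product as drawn holds a double bond between C4 and C5 and another between N1 and N3, with C9 joined to N1 by a single bond.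

The forecaster judged the alkyne to be a nearly neutral partner with a mild inductive pull from its dimethoxymethyl group. The forecaster reasoned that the diazo compound would attack as a nucleophilic dipole, and that its barrier would depend mainly on how high its occupied frontier orbital would sit. An ethyl group should act as a weak donor and keep that dipole reactive. An acetyl group should withdraw density by conjugation and pull the occupied orbital down. It should also lose part of its conjugation with the diazo unit as C9 pyramidalises on the way to the transition state. The forecaster concluded that the ethyl member would have the lower barrier, and it guessed a definite size for the gap.

What follows is electronic energy at ωB97M-V/def2-TZVP on geometries from B3LYP-D3(BJ)/def2-SVP in the gas phase, with each barrier counted from the separated molecules, wherever nothing else is named. On the direction of the effect, the blind forecast that the ethyl member would have the lower barrier holds: the barrier in electronic energy above the separated molecules at ωB97M-V/def2-TZVP//B3LYP-D3(BJ)/def2-SVP in the gas phase for the acetyl member, 16.0 kcal/mol, is higher than that for the ethyl member, 12.2 kcal/mol. The blind forecast of 5.0 kcal/mol for the gap by which the ethyl member would lie below the other, both barriers taken in electronic energy above the separated molecules at ωB97M-V/def2-TZVP//B3LYP-D3(BJ)/def2-SVP in the gas phase, came out 1.2 kcal/mol too large, which counts as a hit. Passing from acetyl to ethyl on C9, the barrier in electronic energy above the separated molecules at ωB97M-V/def2-TZVP//B3LYP-D3(BJ)/def2-SVP in the gas phase of the ethyl member lies 3.8 kcal/mol below that of the acetyl member. Taken at the level of the geometries, the barrier in electronic energy above the separated molecules at B3LYP-D3(BJ)/def2-SVP in the gas phase for the acetyl member, 12.2 kcal/mol, is higher than that for the ethyl member, 8.9 kcal/mol.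

The bond orders are of Wiberg's kind, in the IAO basis and the charges are IAO charges, at B3LYP-D3(BJ)/def2-SVP. The transition state is early in both members. The reacting atoms form a ring of five atoms at the transition state of each member, and the carbonyl group of the acetyl member stands s-trans. The bond to ask about next is C9-C4, on the atom that carries the varied group. In the optimised structures, C9-C4 at the transition state of the acetyl member, 2.19 Å, is shorter than that bond at the transition state of the ethyl member, 2.24 Å. The other new bond joins N3 to C5, and N3-C5 at the transition state of the acetyl member, 2.25 Å, is shorter than that bond at the transition state of the ethyl member, 2.37 Å. C9 also bears the change itself, and the charge on C9 at the transition state of the acetyl member, -0.16 e, is more negative than that at the transition state of the ethyl member, -0.13 e. At the nitrogen end, the charge on N3 at the transition state of the acetyl member, -0.07 e, is more positive than that at the transition state of the ethyl member, -0.10 e. On the alkyne side, the two members are about the same in the charge on C4 and the charge on C5, all at the transition state. At the end of the step stands the ring product, and the reaction energy in electronic energy between the separate, relaxed molecules of the two sides at ωB97M-V/def2-TZVP//B3LYP-D3(BJ)/def2-SVP in the gas phase for the acetyl member, -50.9 kcal/mol, is higher than that for the ethyl member, -60.9 kcal/mol.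

Does the N3-C5 distance at the transition state go along with the barrier here?

In this pair the lower barrier in electronic energy above the separated molecules at ωB97M-V/def2-TZVP//B3LYP-D3(BJ)/def2-SVP in the gas phase goes with the longer N3-C5 distance at the transition state.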